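`N#CC[C:3]#[N+:2][S-:7].COC(=O)[C:9](SC)=[CH2:8]`

You have two bonds to make, C3-C9 and S7-C8, and none to break, in this reaction: `N#CC[C:3]#[N+:2][S-:7].COC(=O)[C:9](SC)=[CH2:8]>>COC(=O)[C@@:9]1(SC)[C:3](CC#N)=[N:2][S:7][CH2:8]1`. As drawn, from left to right, this step is a 1,3-dipolar cycloaddition of a nitrile sulfide to an alkene. What do you have on the left? One molecule, `N#CC[C:3]#[N+:2][S-:7]`, is the nitrile sulfide: C3 is triple-bonded to N2, N2 bears a formal positive charge, and S7, bonded to N2, bears a formal negative charge. C3 also carries a cyanomethyl group. The other molecule, `[CH2:8]=[C:9](SC)C(=O)OC`, is the alkene: C9 is double-bonded to C8, a methylene end, and C9 carries a methyl ester group and a methylthio group. Which end meets which? C3 bonds to C9, the carbon with both substituents, and S7 bonds to the methylene carbon C8. And on the right? You have one molecule, `COC(=O)[C@:9]1(SC)[CH2:8][S:7][N:2]=[C:3]1CC#N`, with a five-membered ring of C3, N2, S7, C8 and C9 and no formal charges. C3-N2, triple on the left, is a double bond there, and C9-C8 drops to a single bond. C9 now bears four different groups, and the product is drawn as one configuration at that centre. The class is one in which two molecules become one; each reaction energy is the difference between the separate, relaxed molecules of the two sides: what the product side has, less what the reactant side has; energies, geometries and harmonic frequencies alike come from B3LYP-D3(BJ)/def2-SVP, gas phase. This step's reaction energy: -50.0 kcal/mol in electronic energy, -46.6 kcal/mol with zero-point energy; the correction is +3.4 kcal/mol. Every vibration keeps some energy even at absolute zero, its zero-point energy; one molecule made from two has more vibrations than the two had together. For the 22,029 computed steps of whatever class in which two molecules become one, the largest with 28 non-hydrogen atoms, the corrections centre on a median of +4.5 kcal/mol, with four in five between +3.4 kcal/mol and +5.6 kcal/mol; so a step of no known class is estimated by its electronic reaction energy plus 4.5 kcal/mol, with 1.1 kcal/mol as the margin. That count is mostly of cycloadditions, though, and a whole class of any kind can lie outside its margin. Counting this class alone, 792 steps give a median correction of +3.8 kcal/mol, four in five between +3.3 kcal/mol and +4.6 kcal/mol; the step told here stands inside that range. The class's rule gives a further step's reaction energy with zero-point energy as its electronic reaction energy plus 3.8 kcal/mol, give or take 0.8 kcal/mol (how far that range reaches from its median); the two margins come from how far the corrections scatter; the error of the level itself is in neither. Worked on this step, the rule by the count of molecules gives -45.5 kcal/mol; computed: -46.6 kcal/mol; 1.1 kcal/mol apart, inside the count's margin of 1.1 kcal/mol. The class's rule, worked likewise: -50.0 kcal/mol plus 3.8 kcal/mol gives -46.2 kcal/mol, 0.4 kcal/mol from the computed -46.6 kcal/mol, inside the class's margin of 0.8 kcal/mol; of the two the class's rule lands nearer. This step's electronic reaction energy is better taken from ωB97M-V/def2-TZVP, which on the same geometries gives -57.1 kcal/mol.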